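Let us begin with the two molecules as drawn, `CC/[CH:8]=[CH:9]/[CH:5]=[CH2:7]` and `O=C1OC[CH:6]=[CH:3]1`. Look at the open chain. Four carbons carry its two double bonds: C7, C5, C9 and C8. C7 is a plain methylene end, and C8 bears an ethyl group. Now the ring compound. It is a five-membered lactone, and its double bond joins C3 and C6. What stands next to each? C3 is bonded to the carbonyl carbon, and C6 to the methylene group that is attached to the ring oxygen.

Which bonds must change to reach `CC[C@@H:8]1[CH:9]=[CH:5][CH2:7][C@H:3]2C(=O)OC[C@@H:6]12`? C7-C3 forms and C8-C6 forms, and a new six-membered carbocycle is thereby joined to the lactone. C7-C5 drops to a single bond, C9-C8 drops to a single bond, and C3-C6 drops to a single bond. C5-C9 rises to a double bond. At the transition state the reacting atoms form a ring of six atoms, and the approach treated here is exo.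

You now want to ask how high the barrier is. But which barrier do you mean? One saddle point can be quoted with several numbers, all correct, and you have to say what you are counting. Here is the convention: what follows is electronic energy at ωB97M-V/def2-TZVP on geometries from B3LYP-D3(BJ)/def2-SVP in the gas phase wherever nothing else is named, with each barrier counted from the separated molecules.

Under that convention the calculation gives a barrier in electronic energy above the separated molecules at ωB97M-V/def2-TZVP//B3LYP-D3(BJ)/def2-SVP in the gas phase that comes to 20.2 kcal/mol.

What do you get when you keep the geometries and change only the level? Set side by side, with the saddle point and the minima on both sides kept as optimised at B3LYP-D3(BJ)/def2-SVP, the barrier in electronic energy above the separated molecules in the gas phase comes to 14.1 kcal/mol at B3LYP-D3(BJ)/def2-SVP, 23.9 kcal/mol at B3LYP/6-31G(d), 19.6 kcal/mol at M06-2X/def2-TZVP, 17.9 kcal/mol at ωB97X-D/def2-SVP and 20.2 kcal/mol at ωB97M-V/def2-TZVP.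

You can also read each entry as a shift against the level that produced the geometries. To start, going from B3LYP-D3(BJ)/def2-SVP to ωB97X-D/def2-SVP//B3LYP-D3(BJ)/def2-SVP, in electronic energy in the gas phase, raises the barrier, counted from the separated molecules, by 3.8 kcal/mol. Next, going from B3LYP-D3(BJ)/def2-SVP to M06-2X/def2-TZVP//B3LYP-D3(BJ)/def2-SVP, in electronic energy in the gas phase, raises the barrier, counted from the separated molecules, by 5.6 kcal/mol. Then, going from B3LYP-D3(BJ)/def2-SVP to B3LYP/6-31G(d)//B3LYP-D3(BJ)/def2-SVP, in electronic energy in the gas phase, raises the barrier, counted from the separated molecules, by 9.8 kcal/mol.

And what does a surrounding medium do to the same number? Take toluene, with two continuum models. In one, going from the gas phase to a conductor-like polarizable continuum model of toluene at B3LYP-D3(BJ)/def2-SVP, in electronic energy, moves the barrier, counted from the separated molecules, by 0.5 kcal/mol, which counts as about the same. In the other, going from the gas phase to the SMD (solvation model based on density) continuum model of toluene at B3LYP-D3(BJ)/def2-SVP, in electronic energy, raises the barrier, counted from the separated molecules, by 1.2 kcal/mol. Now acetonitrile, again with both models. Here, going from the gas phase to a conductor-like polarizable continuum model of acetonitrile at B3LYP-D3(BJ)/def2-SVP, in electronic energy, moves the barrier, counted from the separated molecules, by 0.9 kcal/mol, which counts as about the same. Finally, going from the gas phase to the SMD (solvation model based on density) continuum model of acetonitrile at B3LYP-D3(BJ)/def2-SVP, in electronic energy, raises the barrier, counted from the separated molecules, by 1.2 kcal/mol.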